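On seeing `[OH:5][C@@H]1[C@H]([C@]2(C[C@H](C(=C)C)C[C@H]2OC(C=C(C)C)=O)C(=CC1=O)C)C.c1(cc[n+:2]([C:6](=O)C(C)C)cc1)N1CCCC1.[O-:8]C(C)=O>>C1(C)[C@@]2(C[C@@H](C[C@H]2OC(C=C(C)C)=O)C(=C)C)[C@H](C)[C@H](C(=O)C=1)[O:5][C:6](=O)C(C)C.[OH:8]C(=O)C.[n:2]1ccc(N2CCCC2)cc1` the forecaster pictured acetate taking H5 through O8 as a base, with O5 attacking C6. The change drawn is an acyl transfer from an acyl pyridinium ion to an alcohol, with a carboxylate taking the proton. The forecaster was shown the structures, the bonds that change, the method and what was asked, but no number.

Reading the drawing first. The substrate has a six-membered ring with a ketone, a ring double bond and a hydroxyl group. O5 stands on the ring carbon between the ketone carbon and a carbon that bears a methyl group. The six-membered ring shares one carbon with a five-membered ring, and that second ring carries an ester group and a branched alkene side chain. In the other reactant, C6 is the carbonyl carbon of the isobutyryl group and is bonded to the ring nitrogen N2, which has the formal positive charge. A pyrrolidine ring stands opposite N2 on the pyridine ring. The acetate has its negative charge on O8. O5-C6 and H5-O8 form; C6-N2 and O5-H5 break. All three products are neutral: the new ester, acetic acid and the pyrrolidinopyridine.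

Now the barrier. The forecaster expected the reactants to lie as a tightly bound ion pair. It reasoned that this attraction in the gas phase would be partly given up as the charges were neutralised. The forecaster thought that losing the charges would also help the step. In the forecaster's view the pyrrolidine ring would donate electrons strongly and make C6 less electrophilic. The forecaster reasoned that the isopropyl group beside C6 would add a cost, and that the ring around O5 would add another. The forecaster expected the neighbouring ketone to make the hydroxyl group somewhat more acidic but O5 less nucleophilic. The forecaster concluded with one figure for the barrier from these points.

For the proton, the forecaster reasoned that bare acetate in the gas phase would be a very strong base. It assumed that an alkoxide-like oxygen would be what attacks C6. So the forecaster expected H5 to sit close to O8 at the saddle, with O5-H5 stretched as O5 closed on C6.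

On to the calculation. The geometries and energies were taken from the neural network potential OrbMol v2. The potential stands in for ωB97M-V with def2-TZVPD. Every electronic energy holds a correction from a small network taught on like steps at the potential's target DFT level. Gas-phase electronic energy is meant, measured from the minimum at the start of the path; at the start of the path the molecules lie together as a single complex. The climb comes out as an activation barrier of 8.8 kcal/mol. The blind guess of 13.0 kcal/mol for the barrier ended up 4.2 kcal/mol too high. For the step as a whole the calculation returns a reaction energy of -7.3 kcal/mol from one end of the path to the other, the products lying together as one complex. Only one starting conformer and arrangement of the partners was followed.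

Carbon C6 comes next. The forming bond shows O5-C6 of length 2.07 Å at the saddle, beside O5-C6 of length 1.40 Å at the path's product end. For the bond to the pyridine nitrogen, the reactant side has C6-N2 at 1.46 Å at the path's reactant end, beside C6-N2 at 1.51 Å at the saddle point. Wiberg bond orders come from GFN2-xTB. Around C6 the computed structure has O5-C6 with a bond order of 0.29 at the transition state and C6-N2 with a bond order of 0.85. Around H5 the computed values are H5-O8 with a bond order of 0.66 and O5-H5 with a bond order of 0.17.

Now the two distances to the proton. On the acetate side the structure shows H5-O8 measuring 1.05 Å at the saddle point, beside an H5-O8 separation of 0.97 Å at the path's end. The blind forecast of 1.08 Å for H5-O8 in the transition structure lay 0.03 Å too long. On the substrate side the reactant has an O5-H5 distance of 1.00 Å at the path's start, beside O5-H5 of length 1.46 Å in the transition state. The guess of 1.40 Å for O5-H5 lay 0.06 Å too short. Zero-point energy is not part of the electronic energies, while a hydrogen moves in this step. At the end of this path the pyridine has left the carbon; a shallow tetrahedral adduct on the way is not ruled out at the reference level.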